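Look at the reactant `C[N:5]([CH2:2][CH:3]=[CH2:4])[C:6](OC(F)(F)F)=[CH2:8]` and read off what sits where. N5 carries a methyl group, the allyl chain that starts at C2, and the carbon C6. C6 in turn carries a trifluoromethoxy group and a double bond to the methylene end C8. The allyl chain runs from C2 through C3 to the terminal methylene C4.

What has to happen to reach `C/[N:5]=[C:6](\OC(F)(F)F)[CH2:8][CH2:4][CH:3]=[CH2:2]`? C8-C4 forms and N5-C2 breaks. C6-N5 rises to a double bond and C2-C3 rises to a double bond. C8-C6 drops to a single bond and C3-C4 drops to a single bond. At the transition state the reacting atoms form a ring of six, and its shape is a boat.

How high would you put the climb with only the structures before you? The forecaster reasoned that the lone pair on nitrogen should push electron density toward the methylene end and so drive its attack on the allyl terminus. It thought that the trifluoromethoxy group would leave the barrier close to that of a plain rearrangement of this kind. The forecaster argued that a boat should cost extra over a chair, and it reasoned that the two allylic fragments would eclipse each other. For the reaction energy, the forecaster reasoned that trading a carbon-nitrogen single bond and a carbon-carbon pi bond for a carbon-carbon single bond and a carbon-nitrogen pi bond should release energy. It expected conjugation of the oxygen lone pair with the new imine to add to that release.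

Now you need a convention: energies are given in electronic energy at ωB97M-V/def2-TZVP//B3LYP-D3(BJ)/def2-SVP in the gas phase, unless something else is named, and a barrier is counted from the reactant at its lowest located minimum. For this saddle point the calculation gives a barrier of 38.4 kcal/mol in electronic energy above the reactant at its lowest located minimum at ωB97M-V/def2-TZVP//B3LYP-D3(BJ)/def2-SVP in the gas phase. On the height of the climb, the blind forecast of 30.0 kcal/mol for the barrier in electronic energy above the reactant at its lowest located minimum at ωB97M-V/def2-TZVP//B3LYP-D3(BJ)/def2-SVP in the gas phase was 8.4 kcal/mol too low. Across the step as a whole you find a reaction energy in electronic energy between the separate, relaxed molecules of the two sides at ωB97M-V/def2-TZVP//B3LYP-D3(BJ)/def2-SVP in the gas phase that comes to -11.7 kcal/mol. The blind forecast of -22.0 kcal/mol for the reaction energy in electronic energy between the separate, relaxed molecules of the two sides at ωB97M-V/def2-TZVP//B3LYP-D3(BJ)/def2-SVP in the gas phase was 10.3 kcal/mol too low.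

From where else can you count? Start at the other zero and the same saddle point shows a barrier of 36.0 kcal/mol in electronic energy above the minimum at the reactant end of the path at ωB97M-V/def2-TZVP//B3LYP-D3(BJ)/def2-SVP in the gas phase.

What do other levels make of the same geometries? Here is the spread: with the saddle point and the minima on both sides kept as optimised at B3LYP-D3(BJ)/def2-SVP, the barrier in electronic energy above the reactant at its lowest located minimum in the gas phase comes to 34.2 kcal/mol at B3LYP-D3(BJ)/def2-SVP, 36.5 kcal/mol at PBE0-D3(BJ)/def2-SVP, 34.5 kcal/mol at PBE0-D3(BJ)/def2-TZVP, 40.7 kcal/mol at ωB97X-D/def2-SVP and 38.4 kcal/mol at ωB97M-V/def2-TZVP. One shift is worth writing down by itself: set against B3LYP-D3(BJ)/def2-SVP, ωB97X-D/def2-SVP//B3LYP-D3(BJ)/def2-SVP raises the barrier, counted from the reactant at its lowest located minimum, by 6.5 kcal/mol, both in electronic energy in the gas phase.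

And the medium? For the polar case, going from the gas phase to the SMD (solvation model based on density) continuum model of acetonitrile at B3LYP-D3(BJ)/def2-SVP, in electronic energy, moves the barrier, counted from the reactant at its lowest located minimum, by 0.7 kcal/mol, which counts as about the same. For the other solvent, going from the gas phase to the SMD (solvation model based on density) continuum model of toluene at B3LYP-D3(BJ)/def2-SVP, in electronic energy, moves the barrier, counted from the reactant at its lowest located minimum, by 0.4 kcal/mol, which counts as about the same.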